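Read off the drawn reaction, `C[C:8]1=[CH:6][CH:1]=[CH:9]C1.FC(F)[CH:2]=[O:7]>>C[C@@:8]12C[C@@H:9]([CH:1]=[CH:6]1)[C@H:2](C(F)F)[O:7]2`, the methyl member joins the diene `C[C:8]1=[CH:6][CH:1]=[CH:9]C1` to the aldehyde `FC(F)[CH:2]=[O:7]`. The chloro member, `Cl[C:8]1=[CH:6][CH:1]=[CH:9]C1.FC(F)[CH:2]=[O:7]>>FC(F)[C@H:2]1[C@H:9]2C[C@:8](Cl)([CH:6]=[CH:1]2)[O:7]1`, starts from `Cl[C:8]1=[CH:6][CH:1]=[CH:9]C1` and keeps the same aldehyde. The five-membered ring of the diene holds double bonds between C8 and C6 and between C1 and C9, and its fifth atom is a methylene carbon linking C8 and C9. The one group that differs sits on C8, an atom that gains a bond, and C6 stands next to it. The difluoromethyl group sits on C2, the carbonyl carbon, in both members. As drawn, C9-C2 and C8-O7 form, C2-O7 drops to a single bond, C6-C8 and C9-C1 each drop to a single bond, and C1-C6 rises to a double bond.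

From these structures one would expect the diene to serve as the electron source and the aldehyde as the electron sink. The forecaster reasoned that anything raising the electron density of the diene should ease the reaction. It expected a methyl group on C8 to push electron density into the diene and to stabilise the positive charge that C8 should carry at the saddle point. The forecaster argued that a chlorine on C8 would weaken the diene as a donor and drain charge from that same carbon. It thought that the lone pairs of chlorine would give back too little to offset this pull. The forecaster concluded that the methyl member would have the lower barrier by a moderate margin.

Unless something else is named, an energy here is an electronic energy at ωB97M-V/def2-TZVP on geometries from B3LYP-D3(BJ)/def2-SVP in the gas phase and a barrier is counted from the separated molecules. The blind forecast that the methyl member would have the lower barrier holds: the barrier in electronic energy above the separated molecules at ωB97M-V/def2-TZVP//B3LYP-D3(BJ)/def2-SVP in the gas phase for the methyl member, 11.3 kcal/mol, is lower than that for the chloro member, 14.1 kcal/mol. Set side by side, the barrier in electronic energy above the separated molecules at ωB97M-V/def2-TZVP//B3LYP-D3(BJ)/def2-SVP in the gas phase of the chloro member lies 2.8 kcal/mol above that of the methyl member. On the size of that gap, the blind forecast of 2.0 kcal/mol for the gap by which the methyl member would lie below the other, both barriers taken in electronic energy above the separated molecules at ωB97M-V/def2-TZVP//B3LYP-D3(BJ)/def2-SVP in the gas phase, came out 0.8 kcal/mol too small, which counts as a hit.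

Turning to the saddle points, both are exo, with the reacting atoms in a ring of six atoms. By bond order is meant the Wiberg bond order in the IAO basis, at B3LYP-D3(BJ)/def2-SVP. The group that varies stands on C8. The bond to ask about next is C8-O7, which closes on that carbon; then comes C9-C2 at the other end of the diene. The two members are about the same in the mean share of their change in bond order that the two forming bonds have made, the share of its change in bond order that C9-C2 has made and the share of its change in bond order that C8-O7 has made, all at the transition state. Within each member the two new bonds can be set against each other: C9-C2 is further along than C8-O7 at the transition state of the methyl member, and at the transition state of the chloro member, C9-C2 is further along than C8-O7. The evenness of the change is put as a synchronicity of 0.71 at the transition state of the methyl member and a synchronicity of 0.66 at the transition state of the chloro member. Along the path, the transition state is central in both members.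

The step ends in the bicyclic adducts `C[C@:8]12[CH:6]=[CH:1][C@H:9](C1)[C@H:2](C(F)F)[O:7]2` and `FC(F)[C@@H:2]1[O:7][C@@:8]2(Cl)[CH:6]=[CH:1][C@@H:9]1C2`, each with O7 bridging C8 and C2. For these end points, the reaction energy in electronic energy between the separate, relaxed molecules of the two sides at ωB97M-V/def2-TZVP//B3LYP-D3(BJ)/def2-SVP in the gas phase for the methyl member, -20.8 kcal/mol, is lower than that for the chloro member, -18.9 kcal/mol. A second pair of barriers closes the comparison: the barrier in electronic energy above the separated molecules at B3LYP-D3(BJ)/def2-SVP in the gas phase for the methyl member, 7.3 kcal/mol, is lower than that for the chloro member, 8.9 kcal/mol.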